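A methylsulfonyl group sits on one end of a four-carbon diene chain and a plain methylene forms the other end. The aldehyde partner has a methylene between its carbonyl carbon and a furan ring. With labels on the reacting atoms, the step is `CS(=O)(=O)/[CH:8]=[CH:5]/[CH:9]=[CH2:3].c1cc(C[CH:7]=[O:4])co1>>CS(=O)(=O)[C@H:8]1[CH:5]=[CH:9][CH2:3][C@@H:7](Cc2ccoc2)[O:4]1`.

Which atoms are these? C8 carries the methylsulfonyl group, C3 is the methylene end, C7 is the aldehyde carbon with its methylene side chain, and O4 is the aldehyde oxygen.

Which bonds change? C3-C7 and C8-O4 are the new bonds. C9-C5 rises to a double bond, while C3-C9, C5-C8 and C7-O4 each drop to a single bond.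

As drawn, from left to right, this step is a hetero-Diels-Alder reaction of a diene with a heterodienophile.

What does the saddle point look like? The reacting atoms there form a ring of six atoms, and the shape is endo. The saddle point and the minima on both sides were optimised at B3LYP-D3(BJ)/def2-SVP, and every other level here is a single point on those geometries.

How much does the barrier depend on the level? The setting, unless another is named: electronic energy, B3LYP-D3(BJ)/def2-SVP, the gas phase, with a barrier measured from the separated molecules. The first comparison keeps the basis set of the geometries: set against B3LYP-D3(BJ)/def2-SVP, B3LYP/def2-SVP//B3LYP-D3(BJ)/def2-SVP raises the barrier, counted from the separated molecules, by 13.0 kcal/mol; both barriers are in electronic energy in the gas phase. Another basis set comes next: set against B3LYP-D3(BJ)/def2-SVP, B3LYP/6-31G(d)//B3LYP-D3(BJ)/def2-SVP raises the barrier, counted from the separated molecules, by 13.0 kcal/mol (this shift includes the effect of dropping the dispersion correction); both barriers are in electronic energy in the gas phase. A second functional on that same basis set gives this shift: set against B3LYP-D3(BJ)/def2-SVP, M06-2X/6-31G(d)//B3LYP-D3(BJ)/def2-SVP raises the barrier, counted from the separated molecules, by 4.1 kcal/mol; both barriers are in electronic energy in the gas phase. That functional also appears with another basis set: set against B3LYP-D3(BJ)/def2-SVP, M06-2X/def2-TZVP//B3LYP-D3(BJ)/def2-SVP raises the barrier, counted from the separated molecules, by 8.7 kcal/mol; both barriers are in electronic energy in the gas phase. A third functional ends the series: set against B3LYP-D3(BJ)/def2-SVP, ωB97X-D/def2-TZVP//B3LYP-D3(BJ)/def2-SVP raises the barrier, counted from the separated molecules, by 9.7 kcal/mol; both barriers are in electronic energy in the gas phase.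

How high is the barrier at each level? The series starts from a barrier of 16.3 kcal/mol above the separated molecules, in electronic energy at B3LYP-D3(BJ)/def2-SVP in the gas phase. Then comes a barrier of 29.3 kcal/mol above the separated molecules, in electronic energy at B3LYP/def2-SVP//B3LYP-D3(BJ)/def2-SVP in the gas phase. The next entry is a barrier of 29.3 kcal/mol above the separated molecules, in electronic energy at B3LYP/6-31G(d)//B3LYP-D3(BJ)/def2-SVP in the gas phase. After it stands a barrier of 20.4 kcal/mol above the separated molecules, in electronic energy at M06-2X/6-31G(d)//B3LYP-D3(BJ)/def2-SVP in the gas phase. The series continues with a barrier of 25.0 kcal/mol above the separated molecules, in electronic energy at M06-2X/def2-TZVP//B3LYP-D3(BJ)/def2-SVP in the gas phase. Its final entry is a barrier of 26.0 kcal/mol above the separated molecules, in electronic energy at ωB97X-D/def2-TZVP//B3LYP-D3(BJ)/def2-SVP in the gas phase.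

What energy separates the two starting molecules from the ring product? The geometries' own level yields a -30.9 kcal/mol reaction energy between the separate, relaxed molecules of the two sides, in electronic energy at B3LYP-D3(BJ)/def2-SVP in the gas phase. Then comes a -21.2 kcal/mol reaction energy between the separate, relaxed molecules of the two sides, in electronic energy at B3LYP/def2-SVP//B3LYP-D3(BJ)/def2-SVP in the gas phase. The next entry is a -19.5 kcal/mol reaction energy between the separate, relaxed molecules of the two sides, in electronic energy at B3LYP/6-31G(d)//B3LYP-D3(BJ)/def2-SVP in the gas phase. After it stands a -34.7 kcal/mol reaction energy between the separate, relaxed molecules of the two sides, in electronic energy at M06-2X/6-31G(d)//B3LYP-D3(BJ)/def2-SVP in the gas phase. The series continues with a -28.1 kcal/mol reaction energy between the separate, relaxed molecules of the two sides, in electronic energy at M06-2X/def2-TZVP//B3LYP-D3(BJ)/def2-SVP in the gas phase. Its final entry is a -26.5 kcal/mol reaction energy between the separate, relaxed molecules of the two sides, in electronic energy at ωB97X-D/def2-TZVP//B3LYP-D3(BJ)/def2-SVP in the gas phase.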